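Start with the groups on the reacting atoms in `c1ccc([C:5]#[N+:7][S-:9])cc1.C[C:4]#[C:2]c1ccoc1>>C[c:4]1[s:9][n:7][c:5](-c2ccccc2)[c:2]1-c1ccoc1`. C5 carries a phenyl ring and is triple-bonded to N7, which bears a positive formal charge and holds S9, the negatively charged end of the chain. On the other partner, C4 carries a methyl group and C2 carries a furanyl ring. Two bonds must form, C5-C2 and S9-C4. The product has a five-membered ring with sulfur and nitrogen side by side.

The step drawn here, read from left to right, is a 1,3-dipolar cycloaddition of a nitrile sulfide to an alkyne.

What would you expect from these structures alone? The forecaster reasoned that both new bonds would develop in one transition state. It judged the nitrile sulfide to be a fragile dipole of high energy. The forecaster expected the phenyl and furanyl groups to stabilize the transition state. It thought that an alkyne substituted at both ends should cost something on approach. For the whole step the forecaster expected a large driving force. It reasoned that two pi bonds would be traded for two sigma bonds, and that the new ring would bring extra stabilization.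

Now you need a convention: the level is ωB97M-V/def2-TZVP//B3LYP-D3(BJ)/def2-SVP in the gas phase, the energies are given in electronic energy and a barrier is counted from the separated molecules, unless something else is named. How high is the saddle point, then? The calculation finds a barrier of 12.3 kcal/mol at ωB97M-V/def2-TZVP//B3LYP-D3(BJ)/def2-SVP in the gas phase, in electronic energy, above the separated molecules. The blind forecast of 12.0 kcal/mol for the barrier in electronic energy above the separated molecules at ωB97M-V/def2-TZVP//B3LYP-D3(BJ)/def2-SVP in the gas phase came out 0.3 kcal/mol too low, which counts as a hit.

Does that figure stay put when you switch the kind of energy? With zero-point energy you arrive at a barrier of 12.9 kcal/mol at ωB97M-V/def2-TZVP//B3LYP-D3(BJ)/def2-SVP in the gas phase, in electronic energy with zero-point energy, above the separated molecules. Enthalpy brings a barrier of 12.5 kcal/mol at ωB97M-V/def2-TZVP//B3LYP-D3(BJ)/def2-SVP in the gas phase, in enthalpy, above the separated molecules. Free energy is the next stop, with a barrier of 26.3 kcal/mol at ωB97M-V/def2-TZVP//B3LYP-D3(BJ)/def2-SVP in the gas phase, in free energy (harmonic, 1 atm), above the separated molecules.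

What about the soft vibrations? The treatment of low modes after Grimme places each vibration's entropy between that of a harmonic oscillator and that of a free rotor, closer to the rotor the softer the vibration, while zero-point energy and enthalpy stay harmonic. This treatment yields a barrier of 26.8 kcal/mol at ωB97M-V/def2-TZVP//B3LYP-D3(BJ)/def2-SVP in the gas phase, in free energy (low modes after Grimme, 1 atm), above the separated molecules. Now switch the standard state. The harmonic treatment then yields a barrier of 24.4 kcal/mol at ωB97M-V/def2-TZVP//B3LYP-D3(BJ)/def2-SVP in the gas phase, in free energy (harmonic, 1 M), above the separated molecules, and the Grimme treatment yields a barrier of 25.0 kcal/mol at ωB97M-V/def2-TZVP//B3LYP-D3(BJ)/def2-SVP in the gas phase, in free energy (low modes after Grimme, 1 M), above the separated molecules.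

Where else can the count start? Your other zero is the complex that the partners form. There you face a barrier of 20.1 kcal/mol at ωB97M-V/def2-TZVP//B3LYP-D3(BJ)/def2-SVP in the gas phase, in electronic energy, above the complex of the two partners. How far apart do the two zeros lie? Counted from the complex of the two partners the barrier in electronic energy at B3LYP-D3(BJ)/def2-SVP in the gas phase is 9.5 kcal/mol higher than counted from the separated molecules. One caution: in a basis of this size each partner borrows the other's basis functions once the two are close, which lowers the complex and the transition state by a few kcal/mol against the separated molecules (basis-set superposition).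

Now, where does the step lead? The calculation arrives at a -83.2 kcal/mol reaction energy at ωB97M-V/def2-TZVP//B3LYP-D3(BJ)/def2-SVP in the gas phase, in electronic energy, between the separate, relaxed molecules of the two sides. The blind forecast of -66.0 kcal/mol for the reaction energy in electronic energy between the separate, relaxed molecules of the two sides at ωB97M-V/def2-TZVP//B3LYP-D3(BJ)/def2-SVP in the gas phase came out 17.2 kcal/mol too high. The path itself shows a -75.5 kcal/mol reaction energy at ωB97M-V/def2-TZVP//B3LYP-D3(BJ)/def2-SVP in the gas phase, in electronic energy, between the minima at the two ends of the path. Its companion figure is a -65.3 kcal/mol reaction energy at B3LYP-D3(BJ)/def2-SVP in the gas phase, in electronic energy, between the minima at the two ends of the path.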